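In `[N-:5]=[N+:7]=[O:6].CC(=O)O[C:4]1=[CH:8]CCC1>>CC(=O)O[C@:4]12CCC[C@H:8]1[O:6][N:7]=[N:5]2`, an acetoxy group sits through its ester oxygen on C4, one end of the double bond of a five-membered carbon ring, and C8, the other end of that double bond, carries one hydrogen. As drawn, from left to right, this step is a 1,3-dipolar cycloaddition of nitrous oxide to an alkene. Each of the two alkene carbons has one methylene neighbour in the ring, and a third methylene group lies between those two. The carbonyl carbon of the acetoxy group stands two bonds from C4, and the ester group is drawn unchanged on both sides of the arrow. Nitrous oxide, `[N-:5]=[N+:7]=[O:6]`, is a chain of three atoms with N7 in the middle. N7 carries the formal positive charge, N5 at one end carries the formal negative charge, and O6 at the other end is formally neutral. As drawn, both end atoms are joined to N7 by double bonds. Two bonds form in this step: O6-C8 joins the oxygen end to the carbon that bears the hydrogen, and N5-C4 joins the nitrogen end to the carbon that bears the acetoxy group. C8-C4 drops to a single bond, and O6-N7 drops to a single bond. At the saddle point the reacting atoms C4, C8, O6, N7 and N5 form a ring of five atoms. New in the product, `CC(=O)O[C@:4]12CCC[C@H:8]1[O:6][N:7]=[N:5]2`, is a five-membered ring of two carbons, one oxygen and two nitrogens, which shares the bond between C4 and C8 with the carbon ring. C4 now bears four neighbours other than hydrogen, and the formal charges are gone. On geometries from B3LYP-D3(BJ)/def2-SVP throughout: electronic energies in the gas phase, with barriers from the separated molecules. This step's barrier reads 29.7 kcal/mol at B3LYP/def2-SVP and 23.0 kcal/mol at B3LYP-D3(BJ)/def2-SVP, a move by -6.7 kcal/mol. Among the 75 steps of its class computed alike the median move is -5.7 kcal/mol; between -6.5 kcal/mol and -4.7 kcal/mol lie eight of ten: this step lies under the lower end of that span. Add the class's median to a barrier at B3LYP/def2-SVP: in eight of ten or more of these steps the sum lay within 1.0 kcal/mol of the barrier at B3LYP-D3(BJ)/def2-SVP; on a next step of the class allow for as much. This step's own sum, 24.0 kcal/mol, misses its barrier at B3LYP-D3(BJ)/def2-SVP by 1.0 kcal/mol: within the allowance; that allowance is the span's longer side: a step can lie beyond the nearer end of the span and within the allowance; with nothing added the two barriers lie 6.7 kcal/mol apart; this step is one of the 75 steps counted.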